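Note to self, groups at the reacting atoms first, straight from the drawing: `CC[C:1]#[N+:6][N-:3]C.C[C:4]#[C:2]C(F)F>>CC[c:1]1[n:6][n:3](C)[c:2](C(F)F)[c:4]1C`. The step drawn here, read from left to right, is a 1,3-dipolar cycloaddition of a nitrile imine to an alkyne. The nitrile imine `CC[C:1]#[N+:6][N-:3]C` is a chain running through C1, N6 and N3. C1 bears an ethyl group and is triple-bonded to N6, which carries the formal positive charge. N3, the other end of the chain, carries the formal negative charge and a methyl group. In the alkyne `C[C:4]#[C:2]C(F)F`, the triple bond joins C4, which bears a methyl group, to C2, which bears a difluoromethyl group. Two bonds form: C1-C4 joins the ethyl-bearing carbon to the methyl-bearing alkyne carbon, and N3-C2 joins the methyl-bearing nitrogen to the difluoromethyl-bearing alkyne carbon. What is new in the product `CC[c:1]1[n:6][n:3](C)[c:2](C(F)F)[c:4]1C` is a five-membered ring with its two nitrogens side by side, and it carries no formal charges. C1 now bears C4, and N3 now bears C2. Geometries from B3LYP-D3(BJ)/def2-SVP; on them electronic energies in the gas phase, barriers from the complex of the two partners. Between B3LYP/def2-SVP and B3LYP-D3(BJ)/def2-SVP this step's barrier moves by -3.0 kcal/mol: from 11.9 kcal/mol to 8.9 kcal/mol. Computed alike, 121 steps of its class show a median move of -1.9 kcal/mol; the middle eight tenths reach from -2.8 kcal/mol to 0.0 kcal/mol: this step lies under the lower end of that span. The class's median added to the barrier at B3LYP/def2-SVP estimates the barrier at B3LYP-D3(BJ)/def2-SVP for a next step computed alike, 1.9 kcal/mol being the allowance: it held in eight of ten or more of these steps. If nothing is added, this step's barrier at B3LYP/def2-SVP is 3.0 kcal/mol off the one at B3LYP-D3(BJ)/def2-SVP; adding the median gives 10.0 kcal/mol and leaves 1.1 kcal/mol: within the allowance; the allowance is the longer of the span's two sides from the median, so a step beyond the end nearer the median can still lie within the allowance. This step belongs to the 121 steps counted.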